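`[H]/N=[CH:4]/[N:2](C)[CH:5]=[O:8]`

Nitrogen N2 bears three carbon groups, a methyl group, the formyl carbon C5 and the imine carbon C4, in the step `[H]/N=[CH:4]/[N:2](C)[CH:5]=[O:8]>>[H]/N=[CH:4]/[O:8]/[CH:5]=[N:2]/C`. In this step, as in every member of its class, a carbon-oxygen bond forms, a carbon-nitrogen bond breaks, a carbon-nitrogen single bond becomes a double bond and a carbon-oxygen double bond becomes a single bond; the members are steps that start from one molecule, all from two public data sets and recomputed here. For the class it counts which bonds change and which of them share an atom, nothing else in the molecule; no member has more than 10 non-hydrogen atoms. C5 carries one hydrogen and the doubly bonded oxygen O8, which has no other neighbour. C4 carries one hydrogen and a double bond to an imine nitrogen, and that nitrogen bears a hydrogen of its own. Along the chain O8, C5, N2, C4 the two end atoms are not bonded to each other. The step shifts C4 from N2 to O8: C4-O8 forms and N2-C4 breaks. In the same step, N2-C5 rises to a double bond and C5-O8 drops to a single bond. At the saddle point, C4, N2, C5 and O8 form a ring of four atoms. In the product `[H]/N=[CH:4]/[O:8]/[CH:5]=[N:2]/C`, O8 bridges C4 and C5 as a single-bonded oxygen, C5 is an imine carbon with its new double bond to N2, and N2 bears the methyl group and C5 alone. Gas phase, electronic energies, barriers from the minimum at the reactant end of the path; the geometries come from B3LYP-D3(BJ)/def2-SVP. At B3LYP/def2-SVP this step's barrier is 60.7 kcal/mol, at B3LYP-D3(BJ)/def2-SVP 61.5 kcal/mol: a move by +0.8 kcal/mol. Its class, 122 steps computed alike, has a median of +0.3 kcal/mol for that change, with eight of ten from -0.5 kcal/mol to +1.0 kcal/mol: this step lies inside that span. A small median move, +0.3 kcal/mol: the allowance is what to mind; the barrier at B3LYP-D3(BJ)/def2-SVP of a next step computed alike is estimated by its barrier at B3LYP/def2-SVP with the class's median added, give or take 0.8 kcal/mol: eight of ten or more of the counted steps lay inside. Left as it stands, this step's 60.7 kcal/mol at B3LYP/def2-SVP lies 0.8 kcal/mol from its barrier at B3LYP-D3(BJ)/def2-SVP; with the median added the sum reads 61.0 kcal/mol and misses by 0.5 kcal/mol: within the allowance. This step is itself among the 122 steps counted.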